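`Brc1ccc([C@@H:3]([CH:7]=[CH2:1])[S:2][C:9]#[N:4])cc1`

C3 carries the bromophenyl ring, a vinyl group made of C7 and C1, and the sulfur S2. S2 in turn bears the cyano group, in which C9 is triply bonded to N4. The terminal carbon C1 has N4 nowhere near it in the drawing, yet these are the two atoms that end up joined.

The step as drawn is `Brc1ccc([C@@H:3]([CH:7]=[CH2:1])[S:2][C:9]#[N:4])cc1>>Brc1ccc(/[CH:3]=[CH:7]/[CH2:1][N:4]=[C:9]=[S:2])cc1`.

As drawn, from left to right, this step is a [3,3]-sigmatropic rearrangement of an allylic cyanate or thiocyanate to an isocyanate or isothiocyanate.

N4-C1 forms and S2-C3 breaks. C7-C1 drops to a single bond and C3-C7 rises to a double bond, while C9-S2 rises to a double bond and N4-C9 drops to a double bond. At the transition state the reacting atoms form a ring of six atoms.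

From these structures one would expect a single transition state and no intermediate. The forecaster reasoned that the breaking bond is benzylic and allylic at once. It expected positive character on C3 to spread into the ring and across C7 and C1. The departing thiocyanate unit should carry negative character through its sulfur and nitrogen. The forecaster concluded that cleavage of S2-C3 would run ahead of the formation of N4-C1.

The step should be clearly downhill, with the new double bond conjugated to the ring. That should push the transition state toward the reactant side. The forecaster judged the transition state central once charge separation was counted in. The forecaster reasoned that benzylic stabilization and the conjugation gained would lower the barrier of the parent rearrangement, and it thought the remote bromine would change little.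

How many stages does the path have? The blind forecast that the path would run in one stage holds: the path runs in one stage.

The level is B3LYP-D3(BJ)/def2-SVP in the gas phase, the energies are given in electronic energy and a barrier is counted from the minimum at the reactant end of the path, unless something else is named. Bond orders are Wiberg bond orders in the IAO basis and charges are IAO charges.

Where does the transition state lie? The transition state is reached at 50% of the stretch of the path in which the bonds change. The bonds to look at there are N4-C1 and S2-C3: once 50% of the stretch of the path in which the bonds change lies behind, the electronic energy at B3LYP-D3(BJ)/def2-SVP in the gas phase has come to 11.9 kcal/mol above the minimum at the reactant end of the path; N4-C1 measures 2.25 Å (bond order 0.24), S2-C3 measures 2.68 Å (0.27).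

How high is that saddle point? The climb comes out as a 22.5 kcal/mol barrier above the minimum at the reactant end of the path, in electronic energy at ωB97M-V/def2-TZVP//B3LYP-D3(BJ)/def2-SVP in the gas phase. Beside it stands an 11.9 kcal/mol barrier above the minimum at the reactant end of the path, in electronic energy at B3LYP-D3(BJ)/def2-SVP in the gas phase. The blind forecast of 24.0 kcal/mol for the barrier in electronic energy above the minimum at the reactant end of the path at B3LYP-D3(BJ)/def2-SVP in the gas phase proved 12.1 kcal/mol too high.

Do the two bonds change together or one after the other? The blind forecast that S2-C3 would change before N4-C1 along the path holds: along the path N4-C1 lags behind S2-C3. S2-C3 is half changed at 33% of the stretch of the path in which the bonds change, while N4-C1 is half changed at 65% of that stretch.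

What share of the bond change has been made at the saddle point? The blind forecast that the transition state would be central holds: the two forming and breaking bonds have made 47% of their change in bond order at the transition state, on average: by that measure (under 40% early, over 60% late) it is central; where it lies on the way, in per cent of the stretch, is another measure.

The same two bonds, N4-C1 and S2-C3, mark the next point: once 100% of the stretch of the path in which the bonds change lies behind, the electronic energy at B3LYP-D3(BJ)/def2-SVP in the gas phase has come to 6.6 kcal/mol below the minimum at the reactant end of the path; N4-C1 measures 1.50 Å (bond order 0.91), S2-C3 measures 3.14 Å (0.02).

At 100% of that stretch the path is not yet at its end: the energy there lies 9.7 kcal/mol above the minimum at the product end of the path. The calculation gives a reaction energy of -16.3 kcal/mol between the minima at the two ends of the path, in electronic energy at B3LYP-D3(BJ)/def2-SVP in the gas phase. B3LYP-D3(BJ)/def2-SVP puts this step's reaction energy too low: on the same geometries ωB97M-V/def2-TZVP gives -7.2 kcal/mol.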